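Which bonds have to be made and broken in `COC[C:6]#[N+:9][N-:10][CH:7]=[C:2](C)[CH3:5]>>COC/[CH:6]=[N:9]/[N:10]=[CH:7]\[C:2](C)=[CH2:5]`? H5-C6 forms and H5-C5 breaks.

As drawn, from left to right, this step is a [1,6] shift of hydrogen from a methyl group, cis to the dipole on the far carbon of the vinyl group, to the nitrile carbon of an N-vinyl nitrile imine, giving an azine. This shift is one of two rival steps of this nitrile imine, and this calculation does not show it to beat the other, ring closure to a 4H-pyrazole.

What does the reactant carry at the reacting atoms? C6 is the nitrile carbon: it has a triple bond to N9, which bears the positive formal charge, and a methoxymethyl group as its other substituent. N9 is joined to N10, which bears the negative formal charge and is bonded to C7 of the vinyl group. C7 bears one hydrogen and has a double bond to C2. C2 carries two methyl groups, and C5, the carbon of one of them, holds H5 among its three hydrogens.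

What is new in the product? C5-C2 rises to a double bond, C2-C7 drops to a single bond, C7-N10 rises to a double bond, and N9-C6 drops to a double bond. C6 now bears the former H5 beside its methoxymethyl group, C5 is a methylene end, and the azine carries no formal charges.

Both barriers are electronic energies in the gas phase, counted from the reactant at its lowest located minimum, on geometries from B3LYP-D3(BJ)/def2-SVP. -1.8 kcal/mol: by so much this step's barrier moves from M06-2X/def2-TZVP, 30.1 kcal/mol, to ωB97M-V/def2-TZVP, 28.3 kcal/mol. In its class 99 steps are computed alike, median move -1.9 kcal/mol; eight of ten are found in the span from -3.8 kcal/mol to -1.4 kcal/mol: this step lies inside that span. What carries over to a next step computed alike is the barrier at M06-2X/def2-TZVP plus the class's median, with an allowance of 1.9 kcal/mol, as an estimate of the barrier at ωB97M-V/def2-TZVP: for eight of ten or more of the counted steps the allowance was enough. By themselves this step's two barriers differ by 1.8 kcal/mol; the class's median added gives a sum of 28.2 kcal/mol, 0.1 kcal/mol away: within the allowance. This step is itself among the 99 steps counted.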